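`O=[C:2]=[CH:5]Br.C[C:3]1=[CH:7]C1`

Bromine and hydrogen sit on C5 of the ketene `O=[C:2]=[CH:5]Br`, while C2, its central carbon, is doubly bonded both to oxygen and to C5. In the cyclopropene `C[C:3]1=[CH:7]C1`, a methyl group sits on C3 and a hydrogen on C7; these two carbons are doubly bonded to each other, and both are joined to the methylene carbon that completes the three-membered ring. The reaction as drawn is `O=[C:2]=[CH:5]Br.C[C:3]1=[CH:7]C1>>C[C@:3]12C[C@H:7]1[C@@H:5](Br)[C:2]2=O`. The step drawn here, read from left to right, is a [2+2] cycloaddition of a ketene with an alkene to a cyclobutanone.

The ketene reacts at its C5-C2 double bond and the cyclopropene at its C3-C7 double bond. Two bonds form, and none is drawn as breaking. C5-C7 forms between the bromine-bearing carbon of the ketene and the hydrogen-bearing alkene carbon. C2-C3 forms between the central ketene carbon and the methyl-bearing alkene carbon. In the same step, C5-C2 drops to a single bond, and so does C3-C7. The carbon-oxygen double bond at C2 is drawn unchanged, and no atom leaves either molecule.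

The product `C[C@:3]12C[C@H:7]1[C@@H:5](Br)[C:2]2=O` has a new four-membered ring of C2, C3, C7 and C5, fused to the three-membered ring through the C3-C7 bond. In this ring, C2 is a ketone carbon, C3 bears the methyl group and the ring methylene carbon, C7 bears a hydrogen and the same methylene carbon, and C5 bears bromine and hydrogen. The drawing specifies a configuration at each of C3, C7 and C5.

Barriers from the separated molecules, in electronic energy, in the gas phase, on geometries optimised at B3LYP-D3(BJ)/def2-SVP. Between B3LYP/def2-SVP and B3LYP-D3(BJ)/def2-SVP this step's barrier moves by -6.0 kcal/mol: from 14.5 kcal/mol to 8.5 kcal/mol. The 86 steps of its class computed alike show -6.1 kcal/mol in the median for that change, eight of ten between -7.0 kcal/mol and -5.3 kcal/mol: this step lies inside that span. The barrier at B3LYP/def2-SVP with the class's median added came within 0.9 kcal/mol of the barrier at B3LYP-D3(BJ)/def2-SVP in eight of ten or more of these steps: allow for as much on a next step of the class. For this step too the sum came within the allowance: 8.4 kcal/mol, 0.1 kcal/mol from its barrier at B3LYP-D3(BJ)/def2-SVP.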